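`C/[CH:2]=[CH:3]/[CH2:6][B-:7](F)(F)[N+:9](C1CC1)=[CH2:5]`

The ring in which the bonds change counts six atoms: B7, C6, C3, C2, C5 and N9. The step as drawn is `C/[CH:2]=[CH:3]/[CH2:6][B-:7](F)(F)[N+:9](C1CC1)=[CH2:5]>>C[C@H:2]([CH2:5][N:9](C1CC1)[B:7](F)F)[CH:3]=[CH2:6]`. As drawn, from left to right, this step is a transfer of the allyl group from boron to the imine carbon within the adduct of an allylborane with an imine, over a ring of six, giving an aminoborane. In `[CH2:5]=[N+:9](C1CC1)[B-:7](F)(F)[CH2:6]/[CH:3]=[CH:2]/C`, N9 carries the formal positive charge and B7 the formal negative charge, and the two are bonded to each other. B7 also bears two fluorine atoms and the butenyl chain through C6; N9 also bears a cyclopropyl group and a double bond to C5. Around the ring, C2-C5 forms and C6-B7 breaks. C3-C6 rises to a double bond, C2-C3 drops to a single bond, and N9-C5 drops to a single bond. In `C=C[C@H](C)CN(B(F)F)C1CC1` both formal charges are gone. At the saddle point the six atoms lie roughly as in the chair form of cyclohexane. How high does that saddle point stand above the reactant? And how much of the answer depends on the kind of energy quoted, on the level of theory and on the medium? Unless the sentence names something else, read every energy as electronic energy at ωB97M-V/def2-TZVP on geometries from B3LYP-D3(BJ)/def2-SVP in the gas phase and every barrier as measured from the reactant at its lowest located minimum. On this convention, the calculation gives the step a barrier of 9.5 kcal/mol at ωB97M-V/def2-TZVP//B3LYP-D3(BJ)/def2-SVP in the gas phase, in electronic energy, above the reactant at its lowest located minimum.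

Zero-point energy is the vibrational energy that a molecule retains even in its lowest vibrational state. With that term included, the step has a barrier of 9.8 kcal/mol at ωB97M-V/def2-TZVP//B3LYP-D3(BJ)/def2-SVP in the gas phase, in electronic energy with zero-point energy, above the reactant at its lowest located minimum. Enthalpy is the next kind of energy, and for it the step has a barrier of 9.0 kcal/mol at ωB97M-V/def2-TZVP//B3LYP-D3(BJ)/def2-SVP in the gas phase, in enthalpy, above the reactant at its lowest located minimum. Free energy comes after that. The harmonic treatment gives a barrier of 11.7 kcal/mol at ωB97M-V/def2-TZVP//B3LYP-D3(BJ)/def2-SVP in the gas phase, in free energy (harmonic, 1 atm), above the reactant at its lowest located minimum. Low modes treated separately give a barrier of 10.9 kcal/mol at ωB97M-V/def2-TZVP//B3LYP-D3(BJ)/def2-SVP in the gas phase, in free energy (low modes after Grimme, 1 atm), above the reactant at its lowest located minimum. What does the standard state do to this free energy? On the other standard state the low-mode treatment gives a barrier of 10.9 kcal/mol at ωB97M-V/def2-TZVP//B3LYP-D3(BJ)/def2-SVP in the gas phase, in free energy (low modes after Grimme, 1 M), above the reactant at its lowest located minimum.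

Now the level of theory, on the same geometries. The barrier in electronic energy above the reactant at its lowest located minimum in the gas phase, always with the saddle point and the minima on both sides as optimised at B3LYP-D3(BJ)/def2-SVP, comes to 6.6 kcal/mol at B3LYP-D3(BJ)/def2-SVP, 8.2 kcal/mol at B3LYP/6-31G(d), 4.5 kcal/mol at PBE0-D3(BJ)/def2-SVP and 9.5 kcal/mol at ωB97M-V/def2-TZVP. With B3LYP-D3(BJ)/def2-SVP as the reference, B3LYP/6-31G(d)//B3LYP-D3(BJ)/def2-SVP gives a barrier, counted from the reactant at its lowest located minimum, that is 1.6 kcal/mol higher, in electronic energy in the gas phase. With B3LYP-D3(BJ)/def2-SVP as the reference, PBE0-D3(BJ)/def2-SVP//B3LYP-D3(BJ)/def2-SVP gives a barrier, counted from the reactant at its lowest located minimum, that is 2.1 kcal/mol lower, in electronic energy in the gas phase.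

Last comes the medium, with a continuum placed around the molecule. The barrier, counted from the reactant at its lowest located minimum, rises by 1.1 kcal/mol on the way from the gas phase into a conductor-like polarizable continuum model of toluene, at B3LYP-D3(BJ)/def2-SVP, in electronic energy, and the barrier, counted from the reactant at its lowest located minimum, rises by 2.1 kcal/mol on the way from the gas phase into a conductor-like polarizable continuum model of acetonitrile, at B3LYP-D3(BJ)/def2-SVP, in electronic energy.

The path carries a reaction energy of -25.6 kcal/mol at ωB97M-V/def2-TZVP//B3LYP-D3(BJ)/def2-SVP in the gas phase, in electronic energy, between the minima at the two ends of the path.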